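Start with the bonds to be made and broken, on this scheme: `CC(C)/[CH:3]=[S+:4]/[O-:8].c1csc([CH:1]=[CH2:9])n1>>CC(C)[C@H:3]1[S:4][O:8][CH2:9][C@@H:1]1c1nccs1`. C3-C1 and O8-C9 are the two new bonds, each joining one molecule to the other. As drawn, from left to right, this step is a 1,3-dipolar cycloaddition of a sulfine (a thiocarbonyl oxide) to an alkene.

Take the left side apart as you would any scheme before planning a reaction. The sulfine `CC(C)/[CH:3]=[S+:4]/[O-:8]` is a chain of three atoms, C3, S4 and O8, with a double bond from C3 to S4 and a single bond from S4 to O8. S4 carries the formal positive charge and O8 the formal negative one. C3 bears an isopropyl group and one hydrogen. The alkene `[CH2:9]=[CH:1]c1nccs1` is a vinyl group on a thiazole ring. C1 is the inner vinyl carbon: it carries one hydrogen and sits directly on the ring carbon between the ring's sulfur and its nitrogen. C9 is the methylene end, with two hydrogens. Around the carbons that react, then, there is an isopropyl group at C3, a thiazole ring at C1 and two hydrogens at C9.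

Now the bookkeeping. C3 bonds to C1 and O8 bonds to C9: the carbon end of the chain goes to the carbon that bears the thiazole ring, and the oxygen end goes to the methylene end. C3-S4 drops to a single bond, and C1-C9 drops to a single bond. S4-O8 is drawn single on both sides of the arrow, and the formal charges on S4 and O8 are gone on the right. Every atom joined to another on the left stays joined to it on the right, and nothing comes off.

The product `CC(C)[C@H:3]1[S:4][O:8][CH2:9][C@@H:1]1c1nccs1` is one molecule and holds a five-membered ring of one sulfur, one oxygen and three carbons. Going round it, the order is C3, S4, O8, C9, C1, and back to C3. The isopropyl group on C3 and the thiazole ring on C1 stand on neighbouring ring carbons, and both of these carbons are drawn with a defined configuration.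

In the calculation, a path was followed from the saddle point down to both ends. At that saddle point the reacting atoms form a ring of five atoms, exo. How far have C3-C1 and O8-C9 come there, and where does this step stand among others of its class?

How far a bond has come means the share that it has made of its change in Wiberg bond order between the path's two ends; energies are electronic, at B3LYP-D3(BJ)/def2-SVP, in the gas phase, counted from the complex of the two partners. 15.6 kcal/mol is the barrier, -32.3 kcal/mol the reaction energy. At the saddle point C3-C1 measures 2.33 Å (bond order 0.32) and O8-C9 measures 1.97 Å (bond order 0.44). The 299 steps of its class, computed alike, have a median of 37% for how far the two forming bonds have come at the saddle point, and eight of ten lie between 33% and 39%; here it is 39% on the mean: this step lies at the upper edge of that span, within a point of its end. Of these steps the half with a reaction energy of -30.6 kcal/mol or under has its saddle points at a median of 36%, the other half at 38%: in this class the bonds have come less far at the saddle points of the more downhill steps; this step is of the more downhill half. Three classes, computed alike and ordered by their median reaction energies, each with that median and, behind it, the median of how far the bonds have come at its saddle points: 166 steps of the kind an intramolecular Diels-Alder reaction: -36.3 kcal/mol, 35%; this step's own class, 299 steps: -30.6 kcal/mol, 37%; 34 steps of the kind a [2+2] cycloreversion of a beta-lactam to an alkene and an isocyanate: +13.8 kcal/mol, 66%. Eight of ten or more of the steps of this step's class keep within 4 points of its median; allow for as much on a next step of the class; less far the more downhill that next step is. A basis as small as def2-SVP describes oxidised sulfur poorly. With the geometries unchanged, a better level, ωB97M-V/def2-TZVP, gives this step a barrier of 24.5 kcal/mol and a reaction energy of -27.6 kcal/mol. At ωB97M-V/def2-TZVP the median reaction energy for this step's class would be about -27 kcal/mol in place of -30.6 kcal/mol.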